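`CO[B:3](OC)[CH2:6][C:2]#[C:1]c1ncco1.C[CH:4]=[O:7]`

Which bonds change between the two sides of this step, and how far is its reaction energy corrected from one kind of energy to the other? Two methoxy groups sit on boron B3, the methylene carbon C6 links B3 to the alkyne carbon C2, an oxazole ring sits on the alkyne carbon C1, and a methyl group sits on the carbonyl carbon C4: `CO[B:3](OC)[CH2:6][C:2]#[C:1]c1ncco1.C[CH:4]=[O:7]>>CO[B:3](OC)[O:7][C@H:4](C)[C:1](c1ncco1)=[C:2]=[CH2:6]`. As drawn, from left to right, this step is a propargylboration of an aldehyde, in which the far end of the triple bond takes the carbonyl carbon over a ring of six.

The left side holds two molecules. `CO[B:3]([CH2:6][C:2]#[C:1]c1ncco1)OC` is the dimethyl ester of a substituted propargylboronic acid, and `C[CH:4]=[O:7]` is acetaldehyde. The right side holds one molecule, `[CH2:6]=[C:2]=[C:1](c1ncco1)[C@@H:4](C)[O:7][B:3](OC)OC`, which is an allene and a borate ester in one. Two bonds form: C1-C4 joins the alkyne carbon to the carbonyl carbon, and B3-O7 joins boron to the carbonyl oxygen. One bond breaks: C6-B3 is lost, and the methylene carbon C6 is parted from boron. In the carbon chain, C1-C2 drops from a triple bond to a double bond, and C2-C6 rises to a double bond. C1, C2 and C6 make up the allene, with C2 as its central carbon and C6 as its terminal methylene. At the carbonyl group of the left side, O7-C4 drops to a single bond, and O7 becomes an alkoxy oxygen on boron. C4 is a new stereocentre, drawn as one enantiomer. Boron carries one carbon and two oxygens on the left and three oxygens on the right.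

A single level serves throughout, B3LYP-D3(BJ)/def2-SVP in the gas phase, for geometries and harmonic frequencies too; for both reaction energies the reactant side's energy is taken off the product side's: a difference between the separate, relaxed molecules of the two sides; throughout this class two molecules become one; 298.15 K, every species an ideal gas at 1 atm. The electronic reaction energy of this step, -47.8 kcal/mol, becomes -31.4 kcal/mol in free energy: the correction amounts to +16.4 kcal/mol. The entropy term alone comes to +13.8 kcal/mol: the product is one molecule where two moved and turned freely, and that motion is now vibration; beside the entropy term stands +2.6 kcal/mol of zero-point energy and thermal enthalpy. Across all classes, over 22,021 computed steps in which two molecules become one (none larger than 28 non-hydrogen atoms), the middle one of the corrections is +18.1 kcal/mol; four in five stay between +16.1 kcal/mol and +19.7 kcal/mol; where no class is known, add 18.1 kcal/mol to the electronic reaction energy and keep a margin of 2.0 kcal/mol. That margin comes from the classes counted, most of them cycloadditions, and does not hold for every class: many steps that join two molecules add only about 15 kcal/mol. For the 34 steps counted in this class alone the correction has a median of +15.9 kcal/mol and spans +14.8 kcal/mol to +16.7 kcal/mol in four cases of five; the step told here stands inside that range. The finer rule puts the reaction energy in free energy of a further step of the class at its electronic reaction energy plus 15.9 kcal/mol, margin 1.1 kcal/mol (how far that range reaches from its median); neither margin says how accurate a reaction energy is at this level: each measures the spread of the correction. Worked on this step, the rule by the count of molecules gives -29.7 kcal/mol; computed: -31.4 kcal/mol; 1.7 kcal/mol apart, inside the count's margin of 2.0 kcal/mol. The class's rule, worked likewise: -47.8 kcal/mol plus 15.9 kcal/mol gives -31.9 kcal/mol, 0.5 kcal/mol from the computed -31.4 kcal/mol, inside the class's margin of 1.1 kcal/mol; the nearer estimate is the class's.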